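Bonds to make and break, read off the drawn reaction: `COC(OC)[C-:4]([CH:2]=[CH2:8])[N+:1](C)=[CH2:6]>>COC(OC)[C:4]1=[CH:2][CH2:8][CH2:6][N:1]1C`. As drawn, from left to right, this step is a 1,5-electrocyclisation of a C-vinyl azomethine ylide. C6-C8 is the one bond to make, and no bond breaks outright; the other three changes are changes of bond order. Start with the reactant, `[CH2:8]=[CH:2][C-:4](C(OC)OC)[N+:1](=[CH2:6])C`, and take its backbone of five atoms in sequence: C6, N1, C4, C2, C8. C6 is a methylene end, double-bonded to N1. N1 carries the formal positive charge and one methyl group. Its neighbour C4 carries the formal negative charge and no hydrogen; its three bonds go to N1, to C2 and to the carbon of the dimethoxymethyl group. C2 bears one hydrogen and is double-bonded to C8, the second methylene end. So the two ends of the backbone, C6 and C8, are both unsubstituted methylene carbons, and joining them closes a ring. In the same step N1-C6 drops to a single bond, C2-C8 drops to a single bond, and C4-C2 rises to a double bond. The methyl group on N1 and the dimethoxymethyl group on C4 stay where they are, and the two methoxy groups keep their bonds. The product, `COC(OC)[C:4]1=[CH:2][CH2:8][CH2:6][N:1]1C`, has a new five-membered ring of N1, C4, C2, C8 and C6, with its one double bond between C4 and C2, and it carries no formal charges. C4 is now a ring alkene carbon bearing the dimethoxymethyl group, C2 a ring alkene carbon with one hydrogen, C6 and C8 adjacent ring methylene carbons, and N1 a neutral ring nitrogen with its methyl group. The geometries come from B3LYP-D3(BJ)/def2-SVP; the barriers, electronic energies in the gas phase, count from the reactant at its lowest located minimum. The barrier of this step: 11.4 kcal/mol at B3LYP-D3(BJ)/def2-SVP; 9.8 kcal/mol at ωB97M-V/def2-TZVP; the move, -1.6 kcal/mol. Eight of ten of the 93 steps of its class computed alike show a move between -1.9 kcal/mol and -0.6 kcal/mol, with a median of -1.6 kcal/mol: this step lies inside that span. For a next step of this class computed alike: add the class's median to the barrier at B3LYP-D3(BJ)/def2-SVP and allow for 1.0 kcal/mol: in eight of ten or more of these steps the sum lay that near the barrier at ωB97M-V/def2-TZVP. For this step the sum is 9.8 kcal/mol and the barrier at ωB97M-V/def2-TZVP 9.8 kcal/mol: 0.0 kcal/mol apart, within the allowance; without the median added the miss is 1.6 kcal/mol; this step is one of the 93 steps counted.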